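How do I read this ring's loss of carbon dioxide from its structures, and how high is the barrier?

Start from the drawing, with the groups on and next to the atoms that react: `C[C@H:2]1[O:6][C:8](=O)[CH2:4][CH:9]=[C:5]1c1cccc([N+](=O)[O-])c1>>C/[CH:2]=[C:5](\c1cccc([N+](=O)[O-])c1)[CH:9]=[CH2:4].O=[C:8]=[O:6]`. As drawn, from left to right, this step is a retro-hetero-Diels-Alder loss of carbon dioxide from a 3,6-dihydro-2-pyranone to a diene.

Take the starting molecule, `C[C@H:2]1[O:6][C:8](=O)[CH2:4][CH:9]=[C:5]1c1cccc([N+](=O)[O-])c1`, one atom at a time. It is a six-membered ring, made of C2, O6, C8, C4, C9 and C5. C2 carries a methyl group and one hydrogen, and it is bonded to the ring oxygen O6 and to C5. C5 carries the aryl group, a phenyl ring with a nitro group in the meta position, and the ring's double bond joins C5 to C9. C9 bears one hydrogen. C4 is a methylene group between C9 and C8. C8 is the carbonyl carbon, with its oxygen outside the ring, and C8 and O6 form an ester group inside the ring. The aryl group, the methyl group and the nitro group keep all their bonds.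

Now mark what changes around the ring. Two bonds break: C4-C8 and C2-O6. These two cuts open the ring and free a piece of three atoms, C8, O6 and the carbonyl oxygen. In that piece O6-C8 rises to a double bond, and it leaves as carbon dioxide, `O=C=O`. The four carbons that stay make up the diene, `[CH2:4]=[CH:9]/[C:5](=[CH:2]/C)c1cccc([N+](=O)[O-])c1`. In it, C4-C9 rises to a double bond, with C4 as a methylene end, C5-C2 rises to a double bond, with C2 still holding its methyl group, and C9-C5 drops to a single bond.

Barriers from the reactant at its lowest located minimum, in electronic energy, in the gas phase, on geometries optimised at B3LYP-D3(BJ)/def2-SVP. At B3LYP-D3(BJ)/def2-SVP this step's barrier is 37.1 kcal/mol, at B3LYP-D3(BJ)/def2-TZVP 33.8 kcal/mol: a move by -3.3 kcal/mol. In its class, 476 steps computed alike, the same change comes to -2.9 kcal/mol in the median and to between -3.5 kcal/mol and -2.3 kcal/mol in eight of ten: this step lies inside that span. A next step of this class computed alike: its barrier at B3LYP-D3(BJ)/def2-SVP plus the class's median, give or take 0.6 kcal/mol, is what to expect at B3LYP-D3(BJ)/def2-TZVP: it held in eight of ten or more of these steps. Held against this step: the sum, 34.2 kcal/mol, lies 0.4 kcal/mol from the barrier at B3LYP-D3(BJ)/def2-TZVP, 33.8 kcal/mol: inside the allowance.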